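Of the two carbon-carbon bonds that change in this step, which one moves first? Here is the step as drawn: `CC[C@@:8]([CH2:1]C)([O-:2])[C:6](c1ccncc1)=[O:9]>>CC[C:8](=[O:2])[C@:6](c1ccncc1)([CH2:1]C)[O-:9]`

As drawn, from left to right, this step is an alpha-ketol rearrangement of an alkoxide, a carbon group passing from the carbinol carbon to the carbonyl carbon.

Read the left side with me. C8 carries the oxide oxygen O2, an ethyl group and a second ethyl group, attached through its methylene carbon C1. Next to C8 stands C6, the carbonyl carbon, with O9 and a pyridine ring on it. Now the right side: what has changed? C1 is now bonded to C6, so C1-C6 forms and C8-C1 breaks. O2-C8 rises to a double bond, C6-O9 drops to a single bond, and the negative charge is drawn on O9.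

That leaves you with some open questions. Does the ethyl group let go of C8 and reach C6 in separate stretches of the path, or does it cross in one passage? Which of the two carbon-carbon bonds has come further at the top? And what charge does the travelling carbon carry?

Take the passage across. Does the path stop anywhere on the way? The path has a single stage.

Now the lengths. You begin and finish with C8-C1 measuring 1.58 Å at the reactant end of the path and C1-C6 measuring 1.56 Å at the product end of the path. How long are these two bonds at the top of the path? The optimised structure has lengths of 2.23 Å for C1-C6 and 2.14 Å for C8-C1 at the transition state.

To say how far each bond has come, you need a further measure. Bond orders are Wiberg bond orders in the IAO basis and charges are IAO charges, at B3LYP-D3(BJ)/ma-def2-SVP (with p functions on hydrogen). The forming bond shows a C1-C6 bond order of 0.28 at the transition state, and the breaking bond shows a C8-C1 bond order of 0.37. Counted against the whole change, C1-C6 has covered 28% of the way to its product bond order, and C8-C1 has covered 60% of the way to its product bond order. What about the two carbon-oxygen bonds? For those you find an O2-C8 bond order of 1.43 and a C6-O9 bond order of 1.48.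

So which one moves first? Along the path C8-C1 changes before C1-C6, and at the transition state, C1-C6 is less advanced than C8-C1. Where does that place the top of the path? The transition state is central, with a synchronicity of 0.65 at the transition state.

What about the travelling carbon itself? The calculation finds C1 with a charge of -0.25 e at the reactant end of the path and C1 with a charge of -0.31 e at the transition state.

Now for the energy. Unless something else is named, an energy here is a free energy (low modes after Grimme, 1 M) at ωB97X-D/def2-TZVP on geometries from B3LYP-D3(BJ)/ma-def2-SVP (with p functions on hydrogen) in a conductor-like polarizable continuum model of water and a barrier is counted from the minimum at the reactant end of the path; the geometries were optimised in that medium too. How high is the barrier? The computed path carries a 17.3 kcal/mol barrier at ωB97X-D/def2-TZVP//B3LYP-D3(BJ)/ma-def2-SVP (with p functions on hydrogen) in a conductor-like polarizable continuum model of water, in free energy (low modes after Grimme, 1 M), above the minimum at the reactant end of the path. And where does the step end? In the calculation, it closes with a -6.9 kcal/mol reaction energy at ωB97X-D/def2-TZVP//B3LYP-D3(BJ)/ma-def2-SVP (with p functions on hydrogen) in a conductor-like polarizable continuum model of water, in free energy (low modes after Grimme, 1 M), between the minima at the two ends of the path.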